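On seeing the two structures, the forecaster thought of a dipole of three atoms adding across a carbon-carbon double bond. The drawn structures allow that reading. In `C=CC[N+:9](=[CH2:7])[O-:6]` the carbon C7, the nitrogen N9 and the oxygen O6 stand in a row, N9 with a formal positive charge and O6 with a formal negative one, and N9 also carries an allyl group. In `CNC(=O)[CH:3]=[CH2:8]` the double bond joins C8, a methylene end, to C3, the carbon that bears the methylamide group. The product `C=CC[N:9]1[CH2:7][CH2:8][C@H:3](C(=O)NC)[O:6]1` holds a ring of five atoms in which C7-C8 and O6-C3 are new bonds.

The forecaster reasoned that the amide group would draw electron density out of the alkene, so that C8 should be the site that the carbon end of the dipole seeks. It reasoned that the filled orbital of the dipole would interact with the empty orbital of the alkene. On C3 the forecaster thought that the conjugated amide would resist pyramidalization, and it mistook the oxygen end for the weaker nucleophile, though in a nitrone such as this dipole the oxygen is the more nucleophilic end. From this the forecaster inferred that the gap between C7 and C8 should be the tighter of the two at the saddle point. The ring closure was expected to release much energy, and the forecaster concluded that the transition state should therefore lie early on the path. For the barrier the forecaster argued that joining two free molecules would cost entropy, so that the free energy of activation should stand well above the electronic one.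

Now to the calculation, beginning with names: partner A is `C=CC[N+:9](=[CH2:7])[O-:6]`, which bears O6, C7 and N9, and partner B is `[CH2:8]=[CH:3]C(=O)NC`, which bears C3 and C8. The reacting atoms form a ring of five atoms at the saddle point, in the endo shape, with the amide carbonyl group s-cis to the reacting C8-C3 double bond, and the structure has a single imaginary frequency of 407i cm-1. Within that mode, C7-C8 makes up 77% of the stretching of the two forming bonds in the imaginary mode. The geometry comes next. The optimised structure has a C7-C8 distance of 2.06 Å at the transition state, against a C7-C8 distance of 1.54 Å at the product end of the path. The blind forecast of 2.18 Å for C7-C8 at the transition state is 0.12 Å longer than the calculated value and counts as a hit. For the bond to oxygen the same structure shows an O6-C3 distance of 2.23 Å, set beside an O6-C3 distance of 1.45 Å at the product end of the path. On this second distance, the blind forecast of 2.40 Å for O6-C3 at the transition state is 0.17 Å longer than the calculated value.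

How far have the bonds changed at this point? A convention is needed: the bond orders are of Wiberg's kind, in the IAO basis and the charges are IAO charges, at B3LYP-D3(BJ)/def2-SVP. By this measure C7-C8 has covered 46% of the way to its product bond order at the transition state, and O6-C3 has covered 30% of the way to its product bond order. The three bonds that give up bond order can be read in the same way: the analysis finds a C7-N9 bond order of 1.33, a C8-C3 bond order of 1.48 and an N9-O6 bond order of 1.26. The last of these bonds is drawn as single in both the dipole and the product, and its loss shows only in the computed order. Charge moves between the molecules as well: partner A has given up 0.06 e of charge at the transition state. For the two new bonds as a pair, on average the two forming bonds stand at 38% of their change in bond order at the transition state. As to the place of the saddle point on the path, the blind forecast that the transition state would be early holds: the transition state is early.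

The energies remain, and they too need a convention: unless something else is named, an energy here is a free energy (harmonic, 1 atm) at ωB97M-V/def2-TZVP on geometries from B3LYP-D3(BJ)/def2-SVP in the gas phase, and a barrier is counted from the separated molecules. One analysis asks what each molecule pays to be bent into shape and what the two get back from each other. In that analysis the 14.4 kcal/mol of electronic energy to distort partner A, the 8.2 kcal/mol of electronic energy to distort partner B and the electronic interaction energy of -23.2 kcal/mol between them add up to the barrier of -0.6 kcal/mol in electronic energy above the separated molecules at B3LYP-D3(BJ)/def2-SVP in the gas phase. Of the two costs, the electronic distortion energy of partner B at B3LYP-D3(BJ)/def2-SVP in the gas phase, 8.2 kcal/mol, is smaller than that of partner A, 14.4 kcal/mol. The ring closure itself comes with a -20.5 kcal/mol reaction energy in free energy (harmonic, 1 atm) between the separate, relaxed molecules of the two sides at ωB97M-V/def2-TZVP//B3LYP-D3(BJ)/def2-SVP in the gas phase. For the climb to the saddle point the calculation gives a 21.1 kcal/mol barrier in free energy (harmonic, 1 atm) above the separated molecules at ωB97M-V/def2-TZVP//B3LYP-D3(BJ)/def2-SVP in the gas phase. The blind forecast of 24.0 kcal/mol for the barrier in free energy (harmonic, 1 atm) above the separated molecules at ωB97M-V/def2-TZVP//B3LYP-D3(BJ)/def2-SVP in the gas phase lies 2.9 kcal/mol over the calculated value.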